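Notes for later, this one step only. What is drawn: `C/[CH:7]=[CH:2]\[CH:5]=[CH2:3].FC(F)(F)c1cccc([CH:8]=[O:1])c1>>C[C@@H:7]1[CH:2]=[CH:5][CH2:3][O:1][C@@H:8]1c1cccc(C(F)(F)F)c1`. In the chain C7, C2, C5, C3, the atom C7 carries a methyl group and C3 is a plain methylene end. In the other molecule C8 is the aldehyde carbon, with one hydrogen and a benzene ring on it, and that ring has a trifluoromethyl group meta to C8. O1 is the aldehyde oxygen and is bonded to C8 alone.

Two bonds form, C7-C8 and C3-O1, and they close a six-membered ring that holds O1. In the product the methyl group on C7 and the benzene ring on C8 stand on neighbouring ring atoms. C2-C5 rises to a double bond, while C7-C2, C5-C3 and C8-O1 each drop to a single bond. The step drawn here, read from left to right, is a hetero-Diels-Alder reaction of a diene with a heterodienophile.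

The saddle point and the minima on both sides were optimised at B3LYP-D3(BJ)/def2-SVP, and every other level below is a single point on those geometries. At the saddle point the reacting atoms form a ring of six atoms, and its shape is exo.

Open questions. How high does the saddle point stand above the two molecules? What is the energy of the whole step? How far do those two numbers differ from level to level?

Unless something else is named, an energy here is an electronic energy at B3LYP-D3(BJ)/def2-SVP in the gas phase and a barrier is counted from the separated molecules. At the geometry's own level, the calculation arrives at a 25.5 kcal/mol barrier at B3LYP-D3(BJ)/def2-SVP in the gas phase, in electronic energy, above the separated molecules. The whole step comes with a -22.7 kcal/mol reaction energy at B3LYP-D3(BJ)/def2-SVP in the gas phase, in electronic energy, between the separate, relaxed molecules of the two sides.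

Next comes another functional on the same basis set. This single point gives a 23.6 kcal/mol barrier at PBE0-D3(BJ)/def2-SVP//B3LYP-D3(BJ)/def2-SVP in the gas phase, in electronic energy, above the separated molecules. For the whole step it has a -31.3 kcal/mol reaction energy at PBE0-D3(BJ)/def2-SVP//B3LYP-D3(BJ)/def2-SVP in the gas phase, in electronic energy, between the separate, relaxed molecules of the two sides. Going from B3LYP-D3(BJ)/def2-SVP to PBE0-D3(BJ)/def2-SVP//B3LYP-D3(BJ)/def2-SVP, in electronic energy in the gas phase, lowers the barrier, counted from the separated molecules, by 1.9 kcal/mol.

Now a third functional, taken with two different basis sets, each again a single point on the same structures. The first of the pair comes to a 27.1 kcal/mol barrier at M06-2X/6-31G(d)//B3LYP-D3(BJ)/def2-SVP in the gas phase, in electronic energy, above the separated molecules. Its figure for the whole step is a -30.1 kcal/mol reaction energy at M06-2X/6-31G(d)//B3LYP-D3(BJ)/def2-SVP in the gas phase, in electronic energy, between the separate, relaxed molecules of the two sides. Going from B3LYP-D3(BJ)/def2-SVP to M06-2X/6-31G(d)//B3LYP-D3(BJ)/def2-SVP, in electronic energy in the gas phase, raises the barrier, counted from the separated molecules, by 1.6 kcal/mol.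

Same functional, other basis set. Here the saddle point sits at a 30.2 kcal/mol barrier at M06-2X/def2-TZVP//B3LYP-D3(BJ)/def2-SVP in the gas phase, in electronic energy, above the separated molecules. The whole step comes with a -25.2 kcal/mol reaction energy at M06-2X/def2-TZVP//B3LYP-D3(BJ)/def2-SVP in the gas phase, in electronic energy, between the separate, relaxed molecules of the two sides. Going from B3LYP-D3(BJ)/def2-SVP to M06-2X/def2-TZVP//B3LYP-D3(BJ)/def2-SVP, in electronic energy in the gas phase, raises the barrier, counted from the separated molecules, by 4.7 kcal/mol.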